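`N#Cc1cccc([S@@:8](=O)[O:6][CH2:2][C:3]#[CH:7])c1`

A cyano-bearing aryl ring sits on the sulfur S8, and an alkyne sits next to the methylene carbon C2, in `N#Cc1cccc([S@@:8](=O)[O:6][CH2:2][C:3]#[CH:7])c1>>N#Cc1cccc([S@:8](=O)([CH:7]=[C:3]=[CH2:2])=[O:6])c1`.

As drawn, from left to right, this step is a [2,3] rearrangement of a propargyl sulfinate to an allenyl sulfone.

What is the reactant? In `[CH:7]#[C:3][CH2:2][O:6][S@:8](=O)c1cccc(C#N)c1`, S8 carries one oxygen drawn double and O6 drawn single, and the cyano group stands meta to the sulfur on the ring. O6 links S8 to C2, which bears two hydrogens. C2 is joined to C3, and C3 is joined by a triple bond to the terminal carbon C7, which bears one hydrogen.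

What is the product? In `[CH2:2]=[C:3]=[CH:7][S:8](=O)(=[O:6])c1cccc(C#N)c1`, S8 carries two oxygens drawn double, O6 being one of them, and an allene chain bound through C7. C2 is now its terminal methylene carbon.

Which bonds change? C7-S8 forms and C2-O6 breaks. C3-C2 rises to a double bond, as does O6-S8. C7-C3, a triple bond in the reactant, is a double bond in the product.

What shape do the reacting atoms take at the saddle point? There they form a ring of five atoms.

Every barrier is taken from the reactant at its lowest located minimum; nothing was optimised in a solvent model: the gas-phase geometries are kept, and the energy in such a model is computed on them as they are; the barriers told here are electronic energies, all at B3LYP-D3(BJ)/def2-SVP. This step has a barrier of 33.4 kcal/mol in the gas phase and one of 31.4 kcal/mol in a conductor-like polarizable continuum model of acetonitrile: the change of medium shifts the barrier by -2.0 kcal/mol. With 79 steps of this class counted, the same change of medium shifts the barrier by -1.9 kcal/mol in the median, and by -3.1 kcal/mol to -1.3 kcal/mol in eight of ten; this step is one of the counted; it lies within that span. For a further step that belongs to this class, the class's rule gives that step's barrier in the conductor-like model of acetonitrile as the one in the gas phase less 1.9 kcal/mol; the margin on that is 1.2 kcal/mol (so far does the span reach from its median); no error of a continuum model is in that margin, only the spread of the shift; the margin of this class is larger than half of its median shift (1.2 kcal/mol against 1.9 kcal/mol): in eight of ten counted steps the barrier shifts the same way, by -3.1 kcal/mol at one end and -1.3 kcal/mol at the other. Taking this step as the case, 33.4 kcal/mol less 1.9 kcal/mol is 31.5 kcal/mol, beside 31.4 kcal/mol computed in the conductor-like model of acetonitrile, a distance of 0.1 kcal/mol, inside the margin; had nothing been taken off, 2.0 kcal/mol would lie between the two.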